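This case sets `C[CH:4]=[CH2:11].C[CH2:14][CH:7]=O>>C[C@@H:4]([CH2:11][CH:7]=O)[CH2:14]C`, the first reaction, beside `NC[C:6]1([NH2:12])C[CH2:5]1.[NH:13]=[CH2:10]>>[H]/[N:12]=[C:6](\CN)C[CH2:5][NH:13][CH3:10]`, the second reaction, and the discussion starts from what each drawing shows.

Take the first reaction. What goes in is propene, `[CH2:11]=[CH:4]C`, and propanal, `C[CH2:14][CH:7]=O`. Propene carries a methyl group on C4, and its double bond runs from C4 to the terminal methylene carbon C11. In propanal the formyl carbon is C7, and C14 is the methylene carbon that links C7 to a methyl group. Which bonds have to change to reach the drawn product? Two bonds form and one breaks. C14-C7 breaks: the formyl carbon parts from the ethyl unit that held it. C14-C4 forms: the ethyl unit is now tied to the methyl-bearing alkene carbon. C7-C11 forms: the formyl carbon is now tied to the methylene end of propene. C4-C11 drops to a single bond. The reacting atoms form a ring of four atoms at the saddle point, running C4, C11, C7, C14. The drawn product is a branched aldehyde. C4 now bears a hydrogen, the methyl group, the ethyl unit and the methylene carbon C11, and it is drawn as a stereocentre. The formyl group is still present, now attached to C11, and its carbon-oxygen double bond stands unchanged in the drawing. Each hydrogen stays on its own carbon atom from one side of the drawing to the other.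

All barriers here stand at ωB97M-V/def2-TZVP on geometries from B3LYP-D3(BJ)/def2-SVP in the gas phase; each barrier is counted from the separated molecules. Temperature 298.15 K; zero-point and thermal terms from a frequency calculation at B3LYP-D3(BJ)/def2-SVP. The first reaction's barrier in kcal/mol: electronic energy 68.5; with zero-point energy 69.6; enthalpy 68.7; free energy (harmonic, 1 atm) 81.8; free energy (low modes after Grimme, 1 M) 80.3.

The second reaction begins from a substituted cyclopropane, `NC[C:6]1([NH2:12])C[CH2:5]1`, and methanimine, `[CH2:10]=[NH:13]`. The cyclopropane bears an amino group and an aminomethyl group on the same ring carbon, C6. The amino nitrogen on that carbon is N12, H12 is one of its hydrogens, and C5 is a ring methylene next to C6. Methanimine has a double bond between its nitrogen N13 and its carbon C10. Here two bonds form and two break. C5-C6 breaks and the three-membered ring opens. C5-N13 forms: the former ring methylene is now tied to the imine nitrogen. N12-H12 breaks and C10-H12 forms: H12 moves from the amino nitrogen to the imine carbon. C6-N12 rises to a double bond, and C10-N13 drops to a single bond. The reacting atoms form a ring of six atoms at the saddle point, running H12, N12, C6, C5, N13, C10. The drawn product is an open chain. C6 is now an imine carbon that keeps its aminomethyl group and the unlabelled former ring methylene. C5 stands between that methylene and N13, which is now a secondary amine nitrogen, and C10 ends as a methyl group on N13.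

The barrier of the second reaction, kind by kind, in kcal/mol: 71.2 (electronic energy), 69.9 (with zero-point energy), 69.2 (enthalpy), 81.2 (free energy, harmonic, 1 atm), 79.6 (free energy, low modes after Grimme, 1 M). From 1 atm to 1 M both free-energy barriers fall by 1.9 kcal/mol at 298.15 K (RT ln 24.46): in each reaction two molecules become one saddle point. The low modes' treatment after Grimme moves the first reaction's barrier by +0.4 and the second's by +0.3 kcal/mol in the last step, apart from the standard state.

Back at the drawings, both reactions tie their partners to each other through two new bonds, and in both a double bond of a reactant ends as a single bond. Both products also hold a double bond from carbon to a heteroatom: the carbonyl group in the first reaction, a newly made imine in the second. The two part in what is cut and what is joined. The first reaction cuts an open-chain carbon-carbon bond, and every atom at its changing bonds is carbon. The second reaction cuts a bond of a three-membered ring, and its changing bonds run among carbon, nitrogen and hydrogen. Oxygen appears in the first reaction alone, nitrogen in the second alone. Side by side, one or more of the bonds that form or break in the second reaction end at a hydrogen atom, in the first reaction none does; both start from two molecules and end as one; the two are paired because their electronic barriers lie within 5.0 kcal/mol, their heavy atoms within three, they share no molecule and are not of one class.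

In electronic energy the second reaction's barrier is the higher by 2.7 kcal/mol; in free energy (low modes after Grimme, 1 M) the two lie within 1.0 kcal/mol of each other: the gap has closed to within that mark. Step by step, the first reaction's barrier less the second's changes by +2.4 with zero-point energy, by -0.2 on the way to enthalpy, by +1.1 on the way to free energy and by +0.1 kcal/mol in the last step: together +3.4 kcal/mol, from -2.7 kcal/mol in electronic energy to +0.7 kcal/mol in free energy (low modes after Grimme, 1 M); a plus raises the first reaction's barrier against the second's. The largest of the four parts is that of zero-point energy; in 57 of every 100 pairs of this kind (a hydrogen at the changing bonds in one reaction alone; both from two molecules to one) chosen as this one is, computed alike, in which one step leads at all, the same step leads. Adding zero-point energy moves the second reaction's barrier by -1.3 and the first reaction's by +1.1 kcal/mol: the second reaction's step is the lower.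

N12-H12 sits in the amino group on C6, the ring carbon that also bears the aminomethyl group. As drawn, the first reaction starts with twelve bonds to hydrogen, the second with thirteen. Above 2,500 cm-1 the first reaction has twelve modes in the two separate molecules and twelve at the saddle point, the second thirteen and twelve; in both the first count equals the number of bonds to hydrogen atoms; N12-H12, the one bond to hydrogen that breaks in the second reaction, stands beside one such mode that is missing at its saddle point; the first reaction has no bond to hydrogen that breaks and keeps every such mode. The modes above 2,500 cm-1 move the first reaction's barrier by +0.3 and the second's by -5.2 kcal/mol: the second reaction's part is the lower; all other modes together move the first's by +0.8 and the second's by +3.9 kcal/mol. As in 67 of 100 pairs of this kind, the reaction with a hydrogen among the atoms whose bonds form or break has the lower zero-point step; this share is counted over all pairs of the kind, and asks only which zero-point step is the lower. The modes above 2,500 cm-1 are the stretches of the bonds to hydrogen; in the second reaction the hydrogen whose bond breaks has no such stretch at the saddle point, and that stretch's zero-point energy comes off the barrier; of the gap of 5.5 kcal/mol that the modes above 2,500 cm-1 put between the two zero-point steps, all other modes together close 3.1 kcal/mol again.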